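`Fc1ccc([C:4]#[N+:5][CH2-:8])cc1.COCC[C:7]#[CH:6]>>COCC[C:7]1=[CH:6][CH2:8][N:5]=[C:4]1c1ccc(F)cc1`

`Fc1ccc([C:4]#[N+:5][CH2-:8])cc1.CCOC[C:7]#[CH:6]>>CCOC[C:7]1=[CH:6][CH2:8][N:5]=[C:4]1c1ccc(F)cc1`

One class holds both reactions shown: taken from left to right as drawn, either one is a 1,3-dipolar cycloaddition of a nitrile ylide to an alkyne.

Both members start from one nitrile ylide, in which C4 carries a fluorophenyl ring and is triply bonded to N5, and N5 is bonded to the methylene carbon C8; N5 bears a positive formal charge and C8 a negative one. The partner on the left-hand side is in each case a terminal alkyne with the triple bond C7-C6, where C6 carries hydrogen and C7 a side chain. The right-hand side of each reaction holds a single molecule, with a five-membered ring of C4, N5, C8, C6 and C7 and no formal charges. Two bonds stand on the right-hand side that the left-hand side lacks: C4-C7 forms and C8-C6 forms. No link between two atoms is gone; C7-C6 is triple on the left and double on the right, and the carbon-nitrogen triple bond of the ylide appears as a double bond in the ring. The side chain on C7 begins with a methylene carbon, and the changed group is attached to that methylene: the methoxymethyl group in the methoxymethyl member, through carbon, and the ethoxy group in the ethoxy member, through oxygen. On the left this methylene is joined to the alkyne carbon C7, on the right to the ring carbon C7. On both sides the changed group stands one carbon away from C7, on no atom whose bonds change.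

Lower means more negative or less positive, and a lower member is named only where the two differ by more than 1.0 kcal/mol; for both members the reaction energy is taken between the separate, relaxed molecules of the two sides, right-hand side less left-hand side; the four reaction energies are computed at B3LYP-D3(BJ)/def2-SVP for the gas phase; the four numbers rest on the structures optimised at B3LYP-D3(BJ)/def2-SVP, on which the harmonic frequencies are computed at the same level; the zero-point-corrected energy of a molecule is its electronic energy together with what its harmonic vibrations hold at absolute zero. In electronic energy the methoxymethyl member shows a reaction energy of -90.5 kcal/mol, the ethoxy member one of -95.4 kcal/mol; the difference comes to 4.9 kcal/mol, and the lower value belongs to the ethoxy member. In the zero-point-corrected energy the reaction energy of the methoxymethyl member is -85.0 kcal/mol and that of the ethoxy member -89.5 kcal/mol; the difference comes to 4.5 kcal/mol, and the lower value belongs to the ethoxy member. Run the ethoxy member's reaction forwards and the methoxymethyl member's backwards, on paper: the energy of that exchange is the ethoxy member's reaction energy less the methoxymethyl member's. On going from electronic energy to the zero-point-corrected energy the reaction energy of the methoxymethyl member shifts by +5.5 kcal/mol, the one of the ethoxy member by +5.9 kcal/mol; the difference between the two changes by 0.4 kcal/mol, from -4.9 kcal/mol to -4.5 kcal/mol. For 175 pairs from 187 reactions of the class, the median sizes are 5.7 kcal/mol for the shift of a reaction energy and 0.1 kcal/mol for the change of a difference; in eight pairs out of ten the change stays at 0.7 kcal/mol or less; a lower member is named in electronic energy in 99 pairs; in the zero-point-corrected energy that member stays lower in 93, gives way in none, and the call is too close in 6; this pair was itself counted. If the pair is a new one of this class, the difference in the zero-point-corrected energy can be put equal to the one in electronic energy, a rule that is off by 0.7 kcal/mol or less eight times out of ten; the lower member stays the lower in 93 of 99 pairs that can be ranked; one reaction energy alone shifts by 5.7 kcal/mol in the median, at least double the 0.1 kcal/mol of a difference; the 0.7 kcal/mol reflects how the differences scatter, not how accurate the harmonic treatment is. This pair's own difference changes by 0.4 kcal/mol between the two settings, within the rule's 0.7 kcal/mol; the ranking is the same both times: the ethoxy member lies lower in electronic energy and in the zero-point-corrected energy.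

How often such an estimate holds was counted on some computed cases of the class; for further cases it may hold less often.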